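`CC(C)O[CH2:9]/[CH:5]=[CH:2]\[CH:7]=[CH2:4]`

Bonds to track: H9-C9 breaks and H9-C4 forms, so H9 leaves the carbon next to the ether oxygen and ends up on the terminal methylene of the diene. The chain between them runs C9, C5, C2, C7, C4. In the drawn structures C9-C5 rises to a double bond, C5-C2 drops to a single bond, C2-C7 rises to a double bond and C7-C4 drops to a single bond. The whole step as drawn is `CC(C)O[CH2:9]/[CH:5]=[CH:2]\[CH:7]=[CH2:4]>>CC(C)O/[CH:9]=[CH:5]/[CH:2]=[CH:7]\[CH3:4]`. The reactant `[CH2:4]=[CH:7]/[CH:2]=[CH:5]\[CH2:9]OC(C)C` carries the isopropoxy group on a saturated carbon; in the product `[CH3:4]/[CH:7]=[CH:2]\[CH:5]=[CH:9]\OC(C)C` that carbon is part of the diene, and C4 has become a methyl group.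

Questions for myself. How high is the climb to the saddle point? What does the reaction give back? How does each number print when the level is changed while the structures are kept?

Convention for these notes: what follows is electronic energy at B3LYP-D3(BJ)/def2-SVP in the gas phase wherever nothing else is named, with each barrier counted from the reactant at its lowest located minimum. The geometries of the saddle point and of both minima come from that level; every other level is a single point on those geometries.

For the geometry's own level the calculation finds a barrier of 30.0 kcal/mol in electronic energy above the reactant at its lowest located minimum at B3LYP-D3(BJ)/def2-SVP in the gas phase. The two sides are separated by a reaction energy in electronic energy between the separate, relaxed molecules of the two sides at B3LYP-D3(BJ)/def2-SVP in the gas phase that comes to -8.9 kcal/mol.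

Next, the same functional name with the triple-zeta basis set: in electronic energy in the gas phase, the change from B3LYP-D3(BJ)/def2-SVP to B3LYP-D3(BJ)/def2-TZVP//B3LYP-D3(BJ)/def2-SVP raises the barrier, counted from the reactant at its lowest located minimum, by 1.6 kcal/mol. That leaves a barrier of 31.5 kcal/mol in electronic energy above the reactant at its lowest located minimum at B3LYP-D3(BJ)/def2-TZVP//B3LYP-D3(BJ)/def2-SVP in the gas phase. Alongside it stands a reaction energy in electronic energy between the separate, relaxed molecules of the two sides at B3LYP-D3(BJ)/def2-TZVP//B3LYP-D3(BJ)/def2-SVP in the gas phase that comes to -7.9 kcal/mol.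

Staying with the triple-zeta basis set, the next level yields a barrier of 33.9 kcal/mol in electronic energy above the reactant at its lowest located minimum at M06-2X/def2-TZVP//B3LYP-D3(BJ)/def2-SVP in the gas phase. Against the geometry's own level, in electronic energy in the gas phase, the change from B3LYP-D3(BJ)/def2-SVP to M06-2X/def2-TZVP//B3LYP-D3(BJ)/def2-SVP raises the barrier, counted from the reactant at its lowest located minimum, by 3.9 kcal/mol.

The third triple-zeta level: in electronic energy in the gas phase, the change from B3LYP-D3(BJ)/def2-SVP to ωB97X-D/def2-TZVP//B3LYP-D3(BJ)/def2-SVP raises the barrier, counted from the reactant at its lowest located minimum, by 3.4 kcal/mol.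

Back to the split-valence basis set for the remaining level, which on the same geometries yields a barrier of 27.9 kcal/mol in electronic energy above the reactant at its lowest located minimum at PBE0-D3(BJ)/def2-SVP//B3LYP-D3(BJ)/def2-SVP in the gas phase. Here in electronic energy in the gas phase, the change from B3LYP-D3(BJ)/def2-SVP to PBE0-D3(BJ)/def2-SVP//B3LYP-D3(BJ)/def2-SVP lowers the barrier, counted from the reactant at its lowest located minimum, by 2.1 kcal/mol.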